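`COc1cccc([C:7](=[CH2:3])[CH2:9][S@@:2](C)=[O:5])c1`

A: Begin with the ring of five atoms in which the bonds change: C3, C7, C9, S2 and O5. The step as drawn is `COc1cccc([C:7](=[CH2:3])[CH2:9][S@@:2](C)=[O:5])c1>>COc1cccc([C:7]([CH2:3][O:5][S:2]C)=[CH2:9])c1`.

B: Walk round that ring from the structures. What is bonded to what on the left?

A: S2 carries O5, a methyl group and C9. C9 is joined to C7, and C7 has a double bond to the methylene end C3. The methoxy-substituted benzene ring is bonded to C7 on both sides of the arrow.

B: And on the right?

A: O5 now stands between C3 and S2, and C7 has a double bond to C9. So C3-O5 forms and C9-S2 breaks. C7-C9 rises to a double bond, C3-C7 drops to a single bond, and S2-O5 drops to a single bond.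

A: The step drawn here, read from left to right, is a [2,3]-sigmatropic rearrangement of an allylic sulfoxide or selenoxide (the Mislow-Evans type).

B: Then to the open matters. How high is the barrier of this step? Is that one number, or does it move when the energy comes from another level on the same structures? And where does the step end, above or below the reactant?

A: The first of those needs a convention. Here, unless something else is named, an energy here is an electronic energy at ωB97M-V/def2-TZVP on geometries from B3LYP-D3(BJ)/def2-SVP in the gas phase and a barrier is counted from the reactant at its lowest located minimum. Crossing the saddle point then takes a 27.1 kcal/mol barrier at ωB97M-V/def2-TZVP//B3LYP-D3(BJ)/def2-SVP in the gas phase, in electronic energy, above the reactant at its lowest located minimum.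

B: Keep the structures and change the level. What comes out?

A: Keeping the structures of the saddle point and of the minima on both sides as B3LYP-D3(BJ)/def2-SVP gave them, the barrier in electronic energy above the reactant at its lowest located minimum in the gas phase is 15.0 kcal/mol at B3LYP-D3(BJ)/def2-SVP, 22.2 kcal/mol at M06-2X/6-311+G(d,p), 18.3 kcal/mol at PBE0-D3(BJ)/def2-SVP, 21.2 kcal/mol at ωB97X-D/def2-SVP and 27.1 kcal/mol at ωB97M-V/def2-TZVP.

B: Now set each against the level that supplied the geometries. Take them one at a time.

A: From B3LYP-D3(BJ)/def2-SVP to M06-2X/6-311+G(d,p)//B3LYP-D3(BJ)/def2-SVP the barrier, counted from the reactant at its lowest located minimum, rises by 7.2 kcal/mol; both barriers are in electronic energy in the gas phase.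

B: The next one?

A: From B3LYP-D3(BJ)/def2-SVP to PBE0-D3(BJ)/def2-SVP//B3LYP-D3(BJ)/def2-SVP the barrier, counted from the reactant at its lowest located minimum, rises by 3.3 kcal/mol; both barriers are in electronic energy in the gas phase.

B: And the third?

A: From B3LYP-D3(BJ)/def2-SVP to ωB97X-D/def2-SVP//B3LYP-D3(BJ)/def2-SVP the barrier, counted from the reactant at its lowest located minimum, rises by 6.2 kcal/mol; both barriers are in electronic energy in the gas phase.

B: That leaves the far end of the path. What lies there?

A: The step ends with a reaction energy of 1.6 kcal/mol at ωB97M-V/def2-TZVP//B3LYP-D3(BJ)/def2-SVP in the gas phase, in electronic energy, between the minima at the two ends of the path. The path also shows a reaction energy of -9.5 kcal/mol at B3LYP-D3(BJ)/def2-SVP in the gas phase, in electronic energy, between the minima at the two ends of the path.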